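What happens to the ring bonds in `C[c:6]1[n:2][n:3](-c2cccnc2)[c:7](=O)[o:4]1>>C[C:6]#[N+:2][N-:3]c1cccnc1.O=[C:7]=[O:4]`, and how high is the barrier on the way?

C6 carries the methyl group and is bonded to N2 and O4. N3 carries the pyridine ring and is bonded to N2 and C7. C7 carries the carbonyl oxygen and is bonded to O4. The reactant has a five-membered ring. C6-O4 and N3-C7 break, C7 and O4 leave with the carbonyl oxygen as carbon dioxide, and the remaining chain has a triple bond between C6 and N2, a positive formal charge on N2 and a negative formal charge on N3.

The step drawn here, read from left to right, is a loss of carbon dioxide from a 1,3,4-oxadiazol-2(3H)-one to a nitrile imine.

The forecaster reasoned that the lone pair of N3 would reinforce N3-C7 by delocalising into the carbonyl group. The forecaster thought that the pyridine ring would keep N3 planar and conjugated. It judged that C6-O4 would have less such reinforcement and that its rupture would let C6 and N2 tighten toward the triple bond. C6-O4 was therefore expected to break before N3-C7. N3-C7 should then give way as the carbon dioxide fragment straightens out. The forecaster concluded that the path would run in two stages through its one transition state. The forecaster reasoned that a high-energy dipole and carbon dioxide would lie well above the ring, so that the transition state should be late. The forecaster also argued that cyclic delocalisation would stabilise the ring and that the methyl and pyridine groups would only modestly stabilise the dipole, so that the barrier should be high.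

Now the path. Unless something else is named, an energy here is an electronic energy at B3LYP-D3(BJ)/def2-SVP in the gas phase, and a barrier is counted from the minimum at the reactant end of the path. Bond orders are Wiberg bond orders in the IAO basis.

Look at C6-O4 and N3-C7: 1% into the stretch of the path in which the bonds change, the electronic energy at B3LYP-D3(BJ)/def2-SVP in the gas phase stands at 7.5 kcal/mol above the minimum at the reactant end of the path; C6-O4 is 1.47 Å long (bond order 0.98), N3-C7 is 1.41 Å long (1.08).

Where does the transition state lie? The transition state lies at 55% of the stretch of the path in which the bonds change. The blind forecast that the transition state would be late holds: the two breaking bonds have made 70% of their change in bond order at the transition state, on average: by that measure (under 40% early, over 60% late) it is late; where it lies on the way, in per cent of the stretch, is another measure.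

Do C6-O4 and N3-C7 change together or one after the other? C6-O4 reaches half of its change at 30% of the stretch of the path in which the bonds change, and N3-C7 reaches half of its change at 52% of that stretch. At the transition state, C6-O4 is further along than N3-C7. On the sequence of the two bonds, the blind forecast that C6-O4 would change before N3-C7 along the path has the numbers leaning in its favour: they put C6-O4 ahead, though not by enough on every measure for a firm call. The forecast that the path would run in two stages does not hold: along the path the bonds change in one stage.

How high is the barrier? The calculation gives a barrier of 58.9 kcal/mol in electronic energy above the minimum at the reactant end of the path at ωB97M-V/def2-TZVP//B3LYP-D3(BJ)/def2-SVP in the gas phase. For the path itself, the climb comes out as a barrier of 53.1 kcal/mol in electronic energy above the minimum at the reactant end of the path at B3LYP-D3(BJ)/def2-SVP in the gas phase. The blind forecast of 38.0 kcal/mol for the barrier in electronic energy above the minimum at the reactant end of the path at B3LYP-D3(BJ)/def2-SVP in the gas phase was 15.1 kcal/mol too low.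

Then C6-O4 and N3-C7 once more: 74% into the stretch of the path in which the bonds change, the electronic energy at B3LYP-D3(BJ)/def2-SVP in the gas phase stands at 50.1 kcal/mol above the minimum at the reactant end of the path; C6-O4 is 2.53 Å long (bond order 0.04), N3-C7 is 1.97 Å long (0.31). At 74% of that stretch the path is not yet at its end: the energy there lies 12.7 kcal/mol above the minimum at the product end of the path. The calculation puts the step at a 37.4 kcal/mol reaction energy in electronic energy between the minima at the two ends of the path at B3LYP-D3(BJ)/def2-SVP in the gas phase.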